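A: Here is the step as drawn: `N#C[C@@H]1[C@@H](Cl)[C@H:8]2[CH:7]=[CH:1][C@@H:4]1[C:3](=O)[O:6]2>>O=[C:3]=[O:6].N#C[C@@H]1[C@@H](Cl)[CH:8]=[CH:7][CH:1]=[CH:4]1`. C4 carries the carbonyl carbon C3, and the ring carbon next to C4 bears the cyano group. C8 carries the ring oxygen O6, and the ring carbon next to C8 bears the chlorine. Between C4 and C8 run C1 and C7, joined by the double bond, with hydrogen alone on each.

B: Which bonds change?

A: C4-C3 breaks and C8-O6 breaks, so C3 and O6 leave with the carbonyl oxygen as carbon dioxide. O6-C3 rises to a double bond. In the ring, C1-C7 drops to a single bond, while C4-C1 rises to a double bond and C7-C8 rises to a double bond. The two substituted carbons keep their groups and stay saturated.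

A: As drawn, from left to right, this step is a retro-Diels-Alder loss of carbon dioxide from the bicyclic adduct of a 2-pyrone and an alkene.

B: What would one have guessed from the drawing alone for the height of the climb?

A: The forecaster reasoned that the cyano group and the chlorine would do little to the barrier. It expected the loss of carbon dioxide to aid the step.

B: And for the energy of the whole step?

A: The forecaster reasoned that opening the bicyclic framework would release energy. It expected carbon dioxide to add to that gain. The whole reaction should be exothermic.

B: Now the calculation. How is the climb counted?

A: What follows is electronic energy at ωB97M-V/def2-TZVP on geometries from B3LYP-D3(BJ)/def2-SVP in the gas phase, with each barrier counted from the reactant at its lowest located minimum, wherever nothing else is named.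

B: And the saddle point itself?

A: The calculation gives the step a 39.8 kcal/mol barrier above the reactant at its lowest located minimum, in electronic energy at ωB97M-V/def2-TZVP//B3LYP-D3(BJ)/def2-SVP in the gas phase. The blind forecast of 33.0 kcal/mol for the barrier in electronic energy above the reactant at its lowest located minimum at ωB97M-V/def2-TZVP//B3LYP-D3(BJ)/def2-SVP in the gas phase turned out 6.8 kcal/mol too low.

B: That is the bare electronic energy. What comes next?

A: Zero-point energy comes next. Zero-point energy is the vibrational energy that a molecule retains even in its lowest state.

B: Where does the step stand with it?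

A: The step then shows a 37.3 kcal/mol barrier above the reactant at its lowest located minimum, in electronic energy with zero-point energy at ωB97M-V/def2-TZVP//B3LYP-D3(BJ)/def2-SVP in the gas phase.

B: Enthalpy?

A: Enthalpy brings a 37.7 kcal/mol barrier above the reactant at its lowest located minimum, in enthalpy at ωB97M-V/def2-TZVP//B3LYP-D3(BJ)/def2-SVP in the gas phase.

B: And free energy?

A: The calculation reports a 36.8 kcal/mol barrier above the reactant at its lowest located minimum, in free energy (harmonic, 1 atm) at ωB97M-V/def2-TZVP//B3LYP-D3(BJ)/def2-SVP in the gas phase.

B: And with the low modes treated apart?

A: That treatment yields a 36.9 kcal/mol barrier above the reactant at its lowest located minimum, in free energy (low modes after Grimme, 1 atm) at ωB97M-V/def2-TZVP//B3LYP-D3(BJ)/def2-SVP in the gas phase.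

B: Then the standard state.

A: The change of standard state yields a 36.8 kcal/mol barrier above the reactant at its lowest located minimum, in free energy (harmonic, 1 M) at ωB97M-V/def2-TZVP//B3LYP-D3(BJ)/def2-SVP in the gas phase. The low-mode treatment has a 36.9 kcal/mol barrier above the reactant at its lowest located minimum, in free energy (low modes after Grimme, 1 M) at ωB97M-V/def2-TZVP//B3LYP-D3(BJ)/def2-SVP in the gas phase.

B: Where does the step lead?

A: The step has a -7.3 kcal/mol reaction energy between the minima at the two ends of the path, in electronic energy at ωB97M-V/def2-TZVP//B3LYP-D3(BJ)/def2-SVP in the gas phase. The calculation also reports a -9.8 kcal/mol reaction energy between the minima at the two ends of the path, in electronic energy at B3LYP-D3(BJ)/def2-SVP in the gas phase. Separation gives a -4.9 kcal/mol reaction energy between the separate, relaxed molecules of the two sides, in electronic energy at ωB97M-V/def2-TZVP//B3LYP-D3(BJ)/def2-SVP in the gas phase. The blind forecast of -20.0 kcal/mol for the reaction energy in electronic energy between the separate, relaxed molecules of the two sides at ωB97M-V/def2-TZVP//B3LYP-D3(BJ)/def2-SVP in the gas phase turned out 15.1 kcal/mol too low.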